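In `C[Si](C)(C)[C:5](C)=[N+:2]=[N-:3].Br[C:8]#[CH:1]>>C[Si](C)(C)[C@:5]1(C)[N:2]=[N:3][C:8](Br)=[CH:1]1` two bonds have to be made, C5-C1 and N3-C8, and no bond has to be broken outright. As drawn, from left to right, this step is a 1,3-dipolar cycloaddition of a diazo compound to an alkyne.

The diazo compound `C[Si](C)(C)[C:5](C)=[N+:2]=[N-:3]` has its reacting chain running from C5 through N2 to N3. C5 carries a trimethylsilyl group and a methyl group beside N2, and it bears no hydrogen. N2, the central nitrogen, has the formal positive charge, and N3, the terminal nitrogen, has the formal negative charge. The alkyne `Br[C:8]#[CH:1]` has two different ends, joined by the triple bond C1-C8: C8 carries the bromine and C1 carries the one hydrogen of the molecule.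

The two ends of the diazo chain, C5 and N3, are the atoms that take up the two alkyne carbons. The pairing as drawn is C5 with C1 and N3 with C8. The silicon-bearing carbon thus joins the hydrogen-bearing end of the alkyne, and the terminal nitrogen joins the bromine-bearing end. C5-N2 drops to a single bond, and C1-C8 drops to a double bond. No atom leaves either molecule: the product holds every atom of both reactants.

The product `C[Si](C)(C)[C@:5]1(C)[N:2]=[N:3][C:8](Br)=[CH:1]1` contains a new ring of five atoms, closed by C5-C1 and N3-C8. C5 now bears four different groups and is drawn with a defined configuration, C8 bears the bromine beside N3, and neither nitrogen carries a formal charge.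

Electronic energies in the gas phase, barriers from the separated molecules; both levels on geometries from B3LYP-D3(BJ)/def2-SVP. From B3LYP-D3(BJ)/def2-SVP to B3LYP-D3(BJ)/def2-TZVP this step's barrier goes from 9.9 kcal/mol to 12.1 kcal/mol: by +2.2 kcal/mol. The 226 steps of its class computed alike show +2.8 kcal/mol in the median for that change, eight of ten between +1.8 kcal/mol and +4.6 kcal/mol: this step lies inside that span. The barrier at B3LYP-D3(BJ)/def2-SVP with the class's median added came within 1.8 kcal/mol of the barrier at B3LYP-D3(BJ)/def2-TZVP in eight of ten or more of these steps: allow for as much on a next step of the class. On this step itself 9.9 kcal/mol with the median added gives 12.7 kcal/mol, 0.6 kcal/mol from the 12.1 kcal/mol at B3LYP-D3(BJ)/def2-TZVP: within that allowance.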